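`COc1ccc([C:4]#[N+:5][O-:3])cc1.CS[CH:9]=[CH2:2]`

Which bonds have to be made, and which change their order, among C4, N5, O3, C2 and C9 in `COc1ccc([C:4]#[N+:5][O-:3])cc1.CS[CH:9]=[CH2:2]>>COc1ccc([C:4]2=[N:5][O:3][CH2:2][C@H:9]2SC)cc1`?

As drawn, from left to right, this step is a 1,3-dipolar cycloaddition of a nitrile oxide to an alkene.

What are the two molecules? In `COc1ccc([C:4]#[N+:5][O-:3])cc1`, C4 is triple-bonded to N5, and N5 is bonded to O3. N5 carries a formal positive charge and O3 a formal negative one. C4 also bears a benzene ring, and a methoxy group stands para to C4 on that ring. In `CS[CH:9]=[CH2:2]`, C9 and C2 are joined by a double bond. C9 bears a methylthio group and one hydrogen, and C2 is the methylene end.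

Which bonds are new? Two bonds form. C4-C9 joins the carbon of the nitrile oxide to the alkene carbon that bears sulfur, and O3-C2 joins the oxygen to the methylene end. No bond breaks as drawn.

Which of the old bonds change? C4-N5 is a triple bond in the reactant and a double bond in the product. C9-C2 drops to a single bond. N5-O3 is drawn single on both sides, and the product carries no formal charge on N5 or O3.

What shape do the reacting atoms take on the way? At the saddle point they form a ring of five atoms.

What does the product hold that is new? It has a five-membered ring closed through C4, N5, O3, C2 and C9. C9 is now a stereocentre, drawn in one configuration, and it bears the methylthio group.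

Both barriers are electronic energies in the gas phase, counted from the separated molecules, on geometries from B3LYP-D3(BJ)/def2-SVP. +3.7 kcal/mol: by so much this step's barrier moves from B3LYP-D3(BJ)/def2-SVP, 11.4 kcal/mol, to B3LYP-D3(BJ)/def2-TZVP, 15.1 kcal/mol. For that change the class's median is +2.9 kcal/mol over 1,453 steps computed alike; eight of ten lie between +2.1 kcal/mol and +4.0 kcal/mol; this step lies inside that span. For a next step of this class computed alike: add the class's median to the barrier at B3LYP-D3(BJ)/def2-SVP and allow for 1.1 kcal/mol: so near the sum came to the barrier at B3LYP-D3(BJ)/def2-TZVP in eight of ten or more of these steps. Tried on this step: 14.3 kcal/mol expected, 15.1 kcal/mol found at B3LYP-D3(BJ)/def2-TZVP: off by 0.8 kcal/mol, inside the allowance.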